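In `Cl[C:3]1=[CH:1]C[CH:7]=[CH:6]1.COc1ccccc1[CH:4]=[O:2]>>COc1ccccc1[C@H:4]1[C@H:7]2C[C@H:1]([C:3](Cl)=[CH:6]2)[O:2]1` two bonds have to be made, C7-C4 and C1-O2, and no bond drawn in the reactants has to break outright. What gives way is multiple bonding: C4-O2 drops to a single bond, C3-C1 drops to a single bond and C7-C6 drops to a single bond, while C6-C3 rises to a double bond. A sceptic checks the drawing next. C1 and C7 are the two ends of the diene, linked through the methylene carbon of the five-membered ring; C3 carries the chlorine; C4 is the aldehyde carbon, bonded to the benzene ring with the ortho methoxy group, and O2 is its oxygen.

The step drawn here, read from left to right, is a hetero-Diels-Alder reaction of a diene with a heterodienophile.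

What has to be known now is how high the saddle point lies, and at which level that height was obtained. The saddle point and the minima on both sides were optimised at B3LYP-D3(BJ)/def2-SVP; at the saddle point the reacting atoms C1, C3, C6, C7, C4 and O2 form a ring of six atoms, and the shape is exo. Energies are given in electronic energy at B3LYP-D3(BJ)/def2-SVP in the gas phase and a barrier is counted from the separated molecules, unless something else is named.

How high is the barrier at the level of the geometry itself? The calculation gives an 18.9 kcal/mol barrier at B3LYP-D3(BJ)/def2-SVP in the gas phase, in electronic energy, above the separated molecules. Does the product side lie beneath the reactants? Between the two sides stands a reaction energy of -7.2 kcal/mol at B3LYP-D3(BJ)/def2-SVP in the gas phase, in electronic energy, between the separate, relaxed molecules of the two sides.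

One level, though, is one number. How far does that number depend on the level chosen, with the structures held fixed? Every other level here is a single point on those optimised structures.

What does PBE0-D3(BJ)/def2-SVP give, with its basis set unchanged? For this saddle point it has a 15.5 kcal/mol barrier at PBE0-D3(BJ)/def2-SVP//B3LYP-D3(BJ)/def2-SVP in the gas phase, in electronic energy, above the separated molecules. The whole step comes with a reaction energy of -15.8 kcal/mol at PBE0-D3(BJ)/def2-SVP//B3LYP-D3(BJ)/def2-SVP in the gas phase, in electronic energy, between the separate, relaxed molecules of the two sides. With B3LYP-D3(BJ)/def2-SVP as the reference, PBE0-D3(BJ)/def2-SVP//B3LYP-D3(BJ)/def2-SVP gives a barrier, counted from the separated molecules, that is 3.4 kcal/mol lower, in electronic energy in the gas phase.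

What number comes when method and basis set are both replaced, as in M06-2X/6-31G(d)? The saddle point now carries an 18.9 kcal/mol barrier at M06-2X/6-31G(d)//B3LYP-D3(BJ)/def2-SVP in the gas phase, in electronic energy, above the separated molecules. For the two sides the single points yield a reaction energy of -14.6 kcal/mol at M06-2X/6-31G(d)//B3LYP-D3(BJ)/def2-SVP in the gas phase, in electronic energy, between the separate, relaxed molecules of the two sides. From B3LYP-D3(BJ)/def2-SVP to M06-2X/6-31G(d)//B3LYP-D3(BJ)/def2-SVP the barrier, counted from the separated molecules, moves by 0.0 kcal/mol: the two values count as about the same; both barriers are in electronic energy in the gas phase.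

One level remains, ωB97X-D/def2-TZVP, with a basis set of its own. What does it say of the same structures? Its single points yield a 24.7 kcal/mol barrier at ωB97X-D/def2-TZVP//B3LYP-D3(BJ)/def2-SVP in the gas phase, in electronic energy, above the separated molecules. Across the step stands a reaction energy of -7.3 kcal/mol at ωB97X-D/def2-TZVP//B3LYP-D3(BJ)/def2-SVP in the gas phase, in electronic energy, between the separate, relaxed molecules of the two sides. With B3LYP-D3(BJ)/def2-SVP as the reference, ωB97X-D/def2-TZVP//B3LYP-D3(BJ)/def2-SVP gives a barrier, counted from the separated molecules, that is 5.8 kcal/mol higher, in electronic energy in the gas phase.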